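`N[c:7]1cc[o:6][c:2]1[CH3:9]`

Two bonds carry this step: C9-C7 forms and C9-C2 breaks. The reactant is `N[c:7]1cc[o:6][c:2]1[CH3:9]`, a five-membered ring with one oxygen, O6, in it. C2 stands next to O6 and bears the methyl carbon C9. C7 is the ring neighbour of C2 and bears the amino group. The product is `N[C@:7]1([CH3:9])C=C[O+:6]=[C-:2]1`. There the methyl group stands on C7, which now holds four single bonds, while C2 has no substituent and is drawn with a negative formal charge beside a positively charged O6.

The methyl group thus moves from one ring carbon to the adjacent one. C9, C2 and C7 are the reacting atoms, and they make up a ring of three atoms at the transition state. The drawn structures also show C2-C7 as a single bond in the product and C2-O6 as a double bond.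

What remains open? How does the path run as a whole? Where do the two bonds of C9 stand on the way up, and what does the energy amount to there? Where does the transition state lie, and how high is it?

The course of the path is the thing to settle at the start. According to the calculation, the path has a single stage.

Two conventions are needed for everything to come. On the bonds, the bond orders are of Wiberg's kind, in the IAO basis. On the energies, what follows is electronic energy at B3LYP-D3(BJ)/def2-SVP in the gas phase wherever nothing else is named, with each barrier counted from the minimum at the reactant end of the path.

Now the methyl carbon can be watched between its two partners. The thing to look at is the pair of distances from C9, one to the carbon it leaves and one to the carbon it is heading for. The calculation gives a point on the reactant side of the stretch: at 26% of the stretch of the path in which the bonds change the electronic energy at B3LYP-D3(BJ)/def2-SVP in the gas phase is 65.1 kcal/mol above the minimum at the reactant end of the path, with C9-C7 at 2.11 Å (bond order 0.14), C9-C2 at 1.71 Å (0.85).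

The next place to look is the top of the profile, with the same two distances and the same two bond orders in view. Where is it? In the calculation, the transition state comes at 56% of the stretch of the path in which the bonds change. There the three-membered ring of C9, C2 and C7 is found as follows: at 56% of the stretch of the path in which the bonds change the electronic energy at B3LYP-D3(BJ)/def2-SVP in the gas phase is 82.8 kcal/mol above the minimum at the reactant end of the path, with C9-C7 at 1.85 Å (bond order 0.55), C9-C2 at 1.98 Å (0.41).

How is this position to be classed? In the calculation, judged by how far the bond changes have come, the transition state is central.

How high is the step, then? For the shift of the methyl group the calculation gives an 82.8 kcal/mol barrier in electronic energy above the minimum at the reactant end of the path at B3LYP-D3(BJ)/def2-SVP in the gas phase. On the same geometries, a second treatment of the energy gives a 76.3 kcal/mol barrier in electronic energy above the minimum at the reactant end of the path at ωB97M-V/def2-TZVP//B3LYP-D3(BJ)/def2-SVP in the gas phase.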